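The bonds to be made in `C[N-:7][N+:2]#[C:4]c1ccc(F)cc1.Cl[C:1]#[CH:3]>>C[n:7]1[n:2][c:4](-c2ccc(F)cc2)[c:1](Cl)[cH:3]1` are C4-C1 and N7-C3, and the bonds whose order changes are C4-N2 and C1-C3. The step drawn here, read from left to right, is a 1,3-dipolar cycloaddition of a nitrile imine to an alkyne.

The nitrile imine is `C[N-:7][N+:2]#[C:4]c1ccc(F)cc1`. Its reacting atoms form a chain of three, N7, N2 and C4, with N2 in the middle. As drawn, N7 carries the formal negative charge and N2 the formal positive charge, and the molecule as a whole is neutral. C4-N2 is drawn as a triple bond. A methyl group sits on N7. A para-fluorophenyl group sits on C4, with the fluorine on the ring carbon opposite the point of attachment. N2 bears no group of its own and is bonded only to its two neighbours in the chain.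

The alkyne is `Cl[C:1]#[CH:3]`, which is chloroacetylene. It has two carbon atoms, joined by the triple bond C1-C3. C1 carries the chlorine atom and C3 carries a hydrogen atom, which makes the alkyne terminal.

The two ends of the chain meet the two ends of the alkyne. C4, the carbon with the aryl group, bonds to C1, the carbon with the chlorine. N7, the nitrogen with the methyl group, bonds to C3, the carbon with the hydrogen. C4-N2 and C1-C3, both triple as drawn, become bonds of the new ring.

The product is `C[n:7]1[n:2][c:4](-c2ccc(F)cc2)[c:1](Cl)[cH:3]1`. It is a pyrazole, a five-membered ring with two adjacent nitrogen atoms, and it bears no formal charge. All the groups stay where they were: the methyl group on N7, the aryl group on C4, the chlorine on C1 and the hydrogen on C3. In the ring, the aryl group and the chlorine therefore stand on neighbouring atoms, and C3 lies between C1 and N7. N2 lies between N7 and C4 and still bears no group.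

Energies are electronic, at B3LYP-D3(BJ)/def2-SVP in the gas phase, counted from the complex of the two partners; how far a bond has come means the share made of its change in Wiberg bond order between the path's two ends. This step's barrier is 10.5 kcal/mol and its reaction energy -109.8 kcal/mol. The saddle point in numbers: C4-C1 2.41 Å (bond order 0.19) and N7-C3 2.41 Å (bond order 0.19). There the two forming bonds have come 15% of their way on the mean; in its class, 149 steps computed alike, the median is 15% and eight of ten lie between 13% and 17%: this step lies inside that span. These steps split at their median reaction energy, -107.9 kcal/mol: the more downhill half has its saddle points at a median of 14%, the other half at 16%: 2 points apart, the more downhill half the less far along, but step by step the tie is weak (a correlation of +0.44 between reaction energy and progress; under +0.50): in this class the two halves do not part clearly; this step is of the more downhill half. Three classes, computed alike and ordered by their median reaction energies, each with that median and, behind it, the median of how far the bonds have come at its saddle points: this step's own class, 149 steps: -107.9 kcal/mol, 15%; 657 steps of the kind a 1,3-dipolar cycloaddition of a diazo compound to an alkene: -23.3 kcal/mol, 34%; 333 steps of the kind a cheletropic loss of carbon monoxide from a cyclic ketone to a diene: +28.4 kcal/mol, 58%. In this step's class the bonds have come within 2 points of the class's median in eight of ten or more of the steps: so much to allow for on a next step of the class. At the more reliable ωB97M-V/def2-TZVP the median reaction energy for the 1,3-dipolar cycloaddition of a diazo compound to an alkene would be about -31 kcal/mol in place of -23.3 kcal/mol.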